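Which bonds have to be made and broken in `CC[C@@:6]1([Cl:7])[N:5]=[N:4]1>>CC[C:6][Cl:7].[N:5]#[N:4]`, and what barrier belongs to this step?

As drawn, from left to right, this step is a loss of dinitrogen from a diazirine to a carbene.

Two bonds break, C6-N5 and C6-N4, and both run from the same carbon. No new bond joins atoms that stand apart in the reactant; what is made lies between N5 and N4, which are bonded already, and it is the third bond of the pair. The reactant `CC[C:6]1([Cl:7])[N:5]=[N:4]1` is a three-membered ring of C6, N5 and N4. N5 and N4 are joined by a double bond, and C6 is the one other neighbour of each; neither nitrogen carries a hydrogen or a substituent. C6 has four neighbours: N5, N4, the chlorine Cl7 and the methylene end of an ethyl group. No formal charge is drawn on any atom. The ethyl group carries no label, and none of its bonds stands among those that change. C6-Cl7 is drawn as a single bond on both sides of the arrow. The ring is gone in the products, which are two separate molecules. In `[N:5]#[N:4]`, N5 and N4 share a triple bond and have no other partner. In `CC[C:6][Cl:7]`, C6 bears just Cl7 and the ethyl group, two neighbours where the reactant had four.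

Barriers from the reactant at its lowest located minimum, in electronic energy, in the gas phase, on geometries optimised at B3LYP-D3(BJ)/def2-SVP. This step's barrier is 34.2 kcal/mol at B3LYP-D3(BJ)/def2-SVP and 29.6 kcal/mol at B3LYP-D3(BJ)/def2-TZVP: it moves by -4.6 kcal/mol. Eight of ten of the 53 steps of its class computed alike show a move between -5.3 kcal/mol and -3.4 kcal/mol, with a median of -4.3 kcal/mol: this step lies inside that span. In eight of ten or more of these steps the class's median, added to the barrier at B3LYP-D3(BJ)/def2-SVP, gave the barrier at B3LYP-D3(BJ)/def2-TZVP to within 1.0 kcal/mol: on a next step of the class computed alike allow for that much. For this step the sum is 29.9 kcal/mol and the barrier at B3LYP-D3(BJ)/def2-TZVP 29.6 kcal/mol: 0.3 kcal/mol apart, within the allowance; without the median added the miss is 4.6 kcal/mol; this step is itself among the 53 steps counted.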